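How does this step run, how much does it cost, and what does its saddle point look like: `CC(=O)[C:9]#[N+:7][O-:1].CN(C)[C:6]#[C:3]C>>CC(=O)[c:9]1[n:7][o:1][c:3](C)[c:6]1N(C)C`?

The forecaster thought of C9 and O1 as the two ends of a dipole that would add across the triple bond between C3 and C6. The step drawn here, read from left to right, is a 1,3-dipolar cycloaddition of a nitrile oxide to an alkyne. To name the players, partner A is `CC(=O)[C:9]#[N+:7][O-:1]`, which bears O1, N7 and C9, and partner B is `C[C:3]#[C:6]N(C)C`, which bears C3 and C6.

Let us read the drawing with care before going on. C9 carries the acetyl group, C6 carries the dimethylamino group, and C3 carries a methyl group. Two new bonds must form, C9-C6 and O1-C3, and the product holds a ring of five atoms in which O1 and N7 are neighbours.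

Now follow the forecaster's reasoning one stage at a time. The forecaster expected the acetyl group to draw electron density out of the dipole and to concentrate the accepting character at C9. It reasoned that the dimethylamino group would push density into the triple bond and collect it on C3. The forecaster concluded that the natural pairing would join C9 to C3 and O1 to C6. The forecaster judged that joining C9 to C6 and O1 to C3 would leave the strongest match unused and should raise the barrier somewhat. It argued that the high reactivity of both partners should still hold the barrier down.

For the geometry, the forecaster assumed that carbon-carbon bond formation would lead and that the oxygen end would lag. It pictured both forming bonds as still long with rehybridization already begun, and it expected the transition state to sit roughly midway along the path.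

Now we can open the calculation and take one question at a time. Unless something else is named, an energy here is an electronic energy at PBE0-D3(BJ)/def2-TZVP on geometries from B3LYP-D3(BJ)/def2-SVP in the gas phase and a barrier is counted from the complex of the two partners. For this step the calculation finds a barrier that comes to 20.8 kcal/mol above the complex of the two partners, in electronic energy at PBE0-D3(BJ)/def2-TZVP//B3LYP-D3(BJ)/def2-SVP in the gas phase. The blind forecast of 14.0 kcal/mol for the barrier in electronic energy above the complex of the two partners at PBE0-D3(BJ)/def2-TZVP//B3LYP-D3(BJ)/def2-SVP in the gas phase turned out 6.8 kcal/mol too low. Past the saddle point comes a -80.1 kcal/mol reaction energy between the minima at the two ends of the path, in electronic energy at PBE0-D3(BJ)/def2-TZVP//B3LYP-D3(BJ)/def2-SVP in the gas phase. Of the two frontier pairings, the gap from the HOMO of partner B to the LUMO of partner A at B3LYP-D3(BJ)/def2-SVP, 3.0 eV, is smaller than the gap from the HOMO of partner A to the LUMO of partner B at B3LYP-D3(BJ)/def2-SVP, 9.1 eV.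

Next we look at the geometry of the saddle point, starting from the carbon end of the new ring. The optimised structure has C9-C6 measuring 2.40 Å at the transition state. The forecast of 2.25 Å for C9-C6 turned out 0.15 Å too short, which counts as a hit. At the oxygen end the same structure has O1-C3 measuring 2.25 Å. On that distance, the forecast of 2.35 Å for O1-C3 turned out 0.10 Å too long, which counts as a hit. The finished ring shows C9-C6 measuring 1.45 Å at the product end of the path and O1-C3 measuring 1.35 Å.

How far have the bonds come on the way there? By bond order is meant the Wiberg bond order in the IAO basis, by charge the IAO charge, at B3LYP-D3(BJ)/def2-SVP. In those terms the saddle point carries a C9-C6 bond order of 0.23 at the transition state and an O1-C3 bond order of 0.21. The bonds of the old framework stand at an N7-O1 bond order of 1.46, a C9-N7 bond order of 1.98 and a C6-C3 bond order of 2.41. In the same structure, partner B has given up 0.14 e of charge at the transition state. The path runs in one stage, and along the path C9-C6 and O1-C3 change together. The forecaster's guess that carbon-carbon bond formation would lead and the oxygen end would lag is therefore not borne out. The two forming bonds have made 19% of their change in bond order on average at the transition state. The blind forecast that the transition state would be central does not hold: this is an early transition state.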